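Two computed reactions stand side by side: `O[CH3:3].[H]/N=[CH:6]\[O:7]N>>[H]/N=[CH:6]\[CH2:3]O.N[OH:7]` is the first reaction, and `[H]/N=[C:10](/N)[CH2:1][O:9][NH2:11]>>[H]/[N:11]=[O+:9]/[CH2-:1].[H]/N=[CH:10]/N` is the second reaction. They share no molecule, and each has to be read on its own terms before the two are compared.

The first reaction takes in two molecules. One is methanol, `O[CH3:3]`: its carbon C3 holds a hydroxyl group and three hydrogens, and one of these hydrogens is called H3 here. The other, `[H]/N=[CH:6]\[O:7]N`, is built round a single carbon, C6. That carbon holds one hydrogen, a double bond to an imine nitrogen with a hydrogen of its own, and a single bond to O7; O7 in turn is joined to an amino group. The molecule has a carbon-oxygen-nitrogen chain with the imine group at its carbon end. Four bonds change in this reaction, two forming and two breaking. On the methanol side, C3-H3 breaks and C3-C6 forms. On the side of the partner, C6-O7 breaks and O7-H3 forms. Read as an exchange of partners, H3 goes from C3 to O7, and C6 goes from O7 to C3. The reacting atoms form a ring of four atoms at the transition state: C3, H3, O7 and C6. Everything else in the two molecules stays as drawn: the hydroxyl group on C3, the imine group on C6 and the amino group on O7. The products are again two molecules. The molecule `[H]/N=[CH:6]\[CH2:3]O` is a two-carbon chain with the imine group at one end and the hydroxyl group at the other, and the carbon-carbon link in its middle is the bond that was absent at the start. The molecule `N[OH:7]` is hydroxylamine, in which O7 holds the former H3 and its amino group. The first reaction's barriers are counted from the separated molecules, the second's from the minimum at the reactant end of the path; all stand at ωB97M-V/def2-TZVP on geometries from B3LYP-D3(BJ)/def2-SVP in the gas phase. A frequency calculation at B3LYP-D3(BJ)/def2-SVP gives the zero-point and thermal terms; the temperature is 298.15 K. The barrier of the first reaction, kind by kind, in kcal/mol: 83.4 (electronic energy), 80.5 (with zero-point energy), 79.7 (enthalpy), 92.1 (free energy, harmonic, 1 atm), 90.3 (free energy, low modes after Grimme, 1 M).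

The second reaction takes in a single molecule, `[H]/N=[C:10](/N)[CH2:1][O:9][NH2:11]`. Its carbon C10 bears an imine nitrogen with its hydrogen, an amino group and the methylene carbon C1. The backbone runs as a chain from C10 through C1 and O9 to N11, and N11 carries two hydrogens, one of them named H11. The drawing has one bond that forms and two that break: C1-C10 breaks, N11-H11 breaks, and C10-H11 forms. H11 leaves N11 and ends on C10. The one molecule comes apart into two. The fragment round C10 is `[H]/N=[CH:10]/N`: it keeps the imine nitrogen and the amino group, and H11 stands where C1 stood. This product is a one-carbon unit with two nitrogens on it. The rest is `[H]/[N:11]=[O+:9]/[CH2-:1]`, in which C1, O9 and N11 stay in one chain and N11 holds a single hydrogen. That fragment is drawn with a double bond between nitrogen and oxygen, a formal positive charge on O9 and a formal negative charge on C1, and it is neutral as a whole. The reactant carries no formal charge on any atom, and these two charges are what is there at the end that was not there at the start. The barrier of the second reaction, kind by kind, in kcal/mol: 78.7 (electronic energy), 74.4 (with zero-point energy), 74.1 (enthalpy), 74.7 (free energy, harmonic, 1 atm), 74.6 (free energy, low modes after Grimme, 1 M).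

What enters each saddle point can be counted straight from the drawings. Moving the standard state from 1 atm to 1 M lowers the free-energy barrier by 1.9 kcal/mol at 298.15 K (RT ln 24.46) where two molecules become one saddle point, as in the first reaction, and leaves it as it is where one species goes in, as in the second reaction. The low modes' treatment after Grimme moves the first reaction's barrier by +0.1 and the second's by -0.1 kcal/mol in the last step, apart from the standard state.

Set side by side, the first reaction starts from two molecules, the second reaction from one; in both a hydrogen is among the atoms whose bonds form or break. The drawings differ in much else as well. A carbon-carbon bond forms in the first reaction, and a carbon-carbon bond breaks in the second reaction. The moving hydrogen starts on carbon and ends on oxygen in the first reaction, whereas in the second reaction it starts on nitrogen and ends on carbon. Two bonds form in the first reaction and one in the second reaction; two break in each. Both reactions end with two molecules: the first reaction keeps its count of molecules, and the second reaction adds one. Both reactants hold a carbon-oxygen-nitrogen chain. In the first reaction the carbon-oxygen bond of that chain breaks; in the second reaction the chain stays in one piece, and the bond that breaks lies next to it. Both also hold an imine group, and it comes through each reaction as drawn. Formal charges appear in one product alone, the fragment of the second reaction.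

With methanol and its partner on one side and the single chain molecule on the other, in electronic energy the first reaction's barrier is the higher by 4.7 kcal/mol, in free energy (low modes after Grimme, 1 M) by 15.7 kcal/mol: the gap has grown by 11.0 kcal/mol. Two molecules meet in the first reaction, and one molecule comes apart in the second reaction. Step by step, the first reaction's barrier less the second's changes by +1.4 with zero-point energy, by -0.5 on the way to enthalpy, by +11.8 on the way to free energy and by -1.7 kcal/mol in the last step: together +11.0 kcal/mol, from +4.7 kcal/mol in electronic energy to +15.7 kcal/mol in free energy (low modes after Grimme, 1 M); a plus raises the first reaction's barrier against the second's. No other step moves the gap as far as the step to free energy does; the step to free energy and the last step pull against each other. For the pair that meets and the one molecule that comes apart, going from enthalpy to free energy (harmonic, 1 atm) moves the first reaction's barrier by +12.4 and the second reaction's by +0.6 kcal/mol: the first reaction's step is the higher by 11.8 kcal/mol. Methanol and its partner are one structure at the saddle point of the first reaction. The first reaction: translation +10.5, rotation +4.7, vibrations -2.8 kcal/mol: together the step of +12.4 kcal/mol from enthalpy to free energy (harmonic, 1 atm). The chain molecule is still one structure at its saddle point. Of the second reaction's step of +0.6 kcal/mol from enthalpy to free energy (harmonic, 1 atm), translation gives 0.0, rotation -0.1, the vibrations +0.7 kcal/mol. Across the two drawings, of the two steps from enthalpy to free energy, the motion of whole molecules (translation and rotation) gives +15.2 in the first reaction and -0.1 kcal/mol in the second reaction: in the first reaction the vibrations give back a part of what the lost motion costs. For methanol with its partner against the chain molecule, as in 100 of 100 pairs of this kind, the reaction from two molecules has the higher step from enthalpy to free energy. At the saddle point the two partners are one structure: what were free motions of two whole molecules are vibrations of one; that costs entropy, and so free energy at 298.15 K. Turning to the hydrogen that moves in each drawing, adding zero-point energy moves the second reaction's barrier by -4.3 and the first reaction's by -2.9 kcal/mol: the second reaction's step is the lower by 1.4 kcal/mol.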